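The question: for the step `C/[CH:3]=[N+:8](/C)[O-:5].C[C:9](C1OCCO1)=[CH2:1]>>C[C@@H:3]1[N:8](C)[O:5][CH2:1][C@:9]1(C)C1OCCO1`, how high is the barrier, and by how much does that number differ from one level of theory to another?

Two bonds have to be made, C3-C9 and O5-C1. C3-N8 drops to a single bond, and C9-C1 drops to a single bond. On the left, C3 carries a methyl group and a hydrogen, N8 carries a methyl group and the positive charge, and O5 carries the negative charge. In the other molecule, C9 carries a methyl group and a five-membered ring with two oxygens, while C1 is a methylene end. The product has neither charge, and C3, N8, O5, C1 and C9 lie in a new ring of five atoms. The step drawn here, read from left to right, is a 1,3-dipolar cycloaddition of a nitrone to an alkene.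

The saddle point and the minima on both sides were optimised at B3LYP-D3(BJ)/def2-SVP. At the saddle point the reacting atoms form a ring of five atoms, and its shape is endo, with methyl as the reference group on the alkene. Every other level here is a single point on those geometries. What does going to M06-2X/6-31G(d) do to the barrier? What does going to ωB97M-V/def2-TZVP do to it? How high is the barrier at each level, and what is the reaction energy?

The level is B3LYP-D3(BJ)/def2-SVP in the gas phase, the energies are given in electronic energy and a barrier is counted from the separated molecules, unless something else is named. Taking the single points in the order just named, from B3LYP-D3(BJ)/def2-SVP to M06-2X/6-31G(d)//B3LYP-D3(BJ)/def2-SVP the barrier, counted from the separated molecules, rises by 1.1 kcal/mol; both barriers are in electronic energy in the gas phase. For the second single point, from B3LYP-D3(BJ)/def2-SVP to ωB97M-V/def2-TZVP//B3LYP-D3(BJ)/def2-SVP the barrier, counted from the separated molecules, rises by 6.4 kcal/mol; both barriers are in electronic energy in the gas phase. As for the height itself, the barrier in electronic energy above the separated molecules in the gas phase, always with the saddle point and the minima on both sides as optimised at B3LYP-D3(BJ)/def2-SVP, comes to 11.6 kcal/mol at B3LYP-D3(BJ)/def2-SVP, 12.7 kcal/mol at M06-2X/6-31G(d) and 18.0 kcal/mol at ωB97M-V/def2-TZVP.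

The remaining question concerns the two ends of the step. The calculation gives a -27.6 kcal/mol reaction energy between the separate, relaxed molecules of the two sides, in electronic energy at B3LYP-D3(BJ)/def2-SVP in the gas phase. Next comes a -37.3 kcal/mol reaction energy between the separate, relaxed molecules of the two sides, in electronic energy at M06-2X/6-31G(d)//B3LYP-D3(BJ)/def2-SVP in the gas phase. The third value is a -30.0 kcal/mol reaction energy between the separate, relaxed molecules of the two sides, in electronic energy at ωB97M-V/def2-TZVP//B3LYP-D3(BJ)/def2-SVP in the gas phase.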